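In the step `ClC(Cl)(Cl)[C:2]([O:8][C@H:1](C1CC1)[CH:6]=[CH2:3])=[NH:4]>>ClC(Cl)(Cl)[C:2](=[O:8])[NH:4][CH2:3]/[CH:6]=[CH:1]/C1CC1`, a trichloromethyl group sits on C2, which also carries O8 and N4, and a cyclopropyl ring sits on C1, which also carries O8 and C6. C3 is the terminal carbon of the vinyl group, and N4 bears one hydrogen. Between the two ends of the step, N4-C3 forms and O8-C1 breaks. C2-O8 rises to a double bond and N4-C2 drops to a single bond. C1-C6 rises to a double bond and C6-C3 drops to a single bond. The product carries the cyclopropyl ring on a double bond drawn trans. As drawn, from left to right, this step is a [3,3]-sigmatropic rearrangement of an allylic imidate to an amide (the Overman type). At the saddle point the reacting atoms form a ring of six atoms, in a chair. How high is the barrier of this step? How far does the figure move with the kind of energy quoted, and how far with the level applied to the same geometries?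

Here the level is ωB97M-V/def2-TZVP//B3LYP-D3(BJ)/def2-SVP in the gas phase, energies are told in electronic energy and a barrier is measured from the reactant at its lowest located minimum, save where something else is named. The calculation places the saddle point at a barrier of 32.4 kcal/mol in electronic energy above the reactant at its lowest located minimum at ωB97M-V/def2-TZVP//B3LYP-D3(BJ)/def2-SVP in the gas phase. The zero-point correction brings a barrier of 31.0 kcal/mol in electronic energy with zero-point energy above the reactant at its lowest located minimum at ωB97M-V/def2-TZVP//B3LYP-D3(BJ)/def2-SVP in the gas phase. The next kind of energy brings a barrier of 30.7 kcal/mol in enthalpy above the reactant at its lowest located minimum at ωB97M-V/def2-TZVP//B3LYP-D3(BJ)/def2-SVP in the gas phase. The free energy of activation is the difference in Gibbs free energy between the transition state and the reactant, the quantity that enters the rate constant of transition-state theory. For this quantity the computed result is a barrier of 32.1 kcal/mol in free energy (harmonic, 1 atm) above the reactant at its lowest located minimum at ωB97M-V/def2-TZVP//B3LYP-D3(BJ)/def2-SVP in the gas phase. A separate treatment of the low modes brings a barrier of 31.6 kcal/mol in free energy (low modes after Grimme, 1 atm) above the reactant at its lowest located minimum at ωB97M-V/def2-TZVP//B3LYP-D3(BJ)/def2-SVP in the gas phase. The standard state comes next, and the two treatments stand at a barrier of 32.1 kcal/mol in free energy (harmonic, 1 M) above the reactant at its lowest located minimum at ωB97M-V/def2-TZVP//B3LYP-D3(BJ)/def2-SVP in the gas phase and a barrier of 31.6 kcal/mol in free energy (low modes after Grimme, 1 M) above the reactant at its lowest located minimum at ωB97M-V/def2-TZVP//B3LYP-D3(BJ)/def2-SVP in the gas phase. The geometry's own level offers the same comparison. At B3LYP-D3(BJ)/def2-SVP in the gas phase, electronic energy with zero-point energy in place of electronic energy lowers the barrier, counted from the reactant at its lowest located minimum, by 1.4 kcal/mol. Likewise, at B3LYP-D3(BJ)/def2-SVP in the gas phase, enthalpy in place of electronic energy lowers the barrier, counted from the reactant at its lowest located minimum, by 1.7 kcal/mol. For the free energy, at B3LYP-D3(BJ)/def2-SVP in the gas phase, free energy (low modes after Grimme, 1 atm) in place of electronic energy moves the barrier, counted from the reactant at its lowest located minimum, by 0.8 kcal/mol: the two values count as about the same.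

What do other levels give at the same three points? With the saddle point and the minima on both sides kept as optimised at B3LYP-D3(BJ)/def2-SVP, the barrier in electronic energy above the reactant at its lowest located minimum in the gas phase comes to 26.4 kcal/mol at B3LYP-D3(BJ)/def2-SVP, 24.6 kcal/mol at B3LYP-D3(BJ)/6-31G(d), 33.3 kcal/mol at M06-2X/6-311+G(d,p), 31.2 kcal/mol at ωB97X-D/6-311+G(d,p) and 32.4 kcal/mol at ωB97M-V/def2-TZVP. Each alternative also has its shift against the geometry's own level. For the first, in electronic energy in the gas phase, the change from B3LYP-D3(BJ)/def2-SVP to B3LYP-D3(BJ)/6-31G(d)//B3LYP-D3(BJ)/def2-SVP lowers the barrier, counted from the reactant at its lowest located minimum, by 1.8 kcal/mol. For the second, in electronic energy in the gas phase, the change from B3LYP-D3(BJ)/def2-SVP to M06-2X/6-311+G(d,p)//B3LYP-D3(BJ)/def2-SVP raises the barrier, counted from the reactant at its lowest located minimum, by 6.9 kcal/mol. For the third, in electronic energy in the gas phase, the change from B3LYP-D3(BJ)/def2-SVP to ωB97X-D/6-311+G(d,p)//B3LYP-D3(BJ)/def2-SVP raises the barrier, counted from the reactant at its lowest located minimum, by 4.8 kcal/mol.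

Where does the step lead? The step ends in a reaction energy that comes to -17.3 kcal/mol in electronic energy between the minima at the two ends of the path at ωB97M-V/def2-TZVP//B3LYP-D3(BJ)/def2-SVP in the gas phase. The same path shows a reaction energy that comes to -21.6 kcal/mol in electronic energy between the minima at the two ends of the path at B3LYP-D3(BJ)/def2-SVP in the gas phase.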